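Where between open chain and ring does the transition state of this closure lie?

The step as drawn is `C[C-:7]([CH:5]=[CH2:2])[N+:3](c1cccc(C#N)c1)=[CH2:6]>>C[C:7]1=[CH:5][CH2:2][CH2:6][N:3]1c1cccc(C#N)c1`.

As drawn, from left to right, this step is a 1,5-electrocyclisation of a C-vinyl azomethine ylide.

Which bonds have to change? C7 bears the formal negative charge, and N3 the formal positive charge. C7 also carries a methyl group and the vinyl group made up of C5 and C2, while N3 carries a phenyl ring with a cyano group and a double bond to the methylene end C6. The two methylene ends C6 and C2 lie at the far ends of this chain, so C6-C2 is the new bond, and it closes the ring. No bond breaks as drawn. In the drawing, C7-C5 rises to a double bond, while C5-C2 and N3-C6 each drop to a single bond. The product `CC1=CCCN1c1cccc(C#N)c1` holds a five-membered ring.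

How close are the two methylene ends at the saddle point? The optimised structure has C6-C2 at 2.52 Å at the transition state, set against C6-C2 at 1.54 Å at the product end of the path.

How far has the new bond come there? For this question, the bond orders are of Wiberg's kind, in the IAO basis and the charges are IAO charges, at B3LYP-D3(BJ)/def2-SVP. The forming bond has a C6-C2 bond order of 0.40 at the transition state, and C6-C2 stands at 26% of its change in bond order.

What of the three bonds around it? The same structure has a C7-C5 bond order of 1.45, an N3-C6 bond order of 1.27 and a C5-C2 bond order of 1.50.

That brings back the opening question. The transition state is early, and the path has a single stage.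

How high is the climb to this point? For the energies, unless something else is named, barriers are counted from the reactant at its lowest located minimum and given in electronic energy with zero-point energy, in the gas phase, at M06-2X/def2-TZVP//B3LYP-D3(BJ)/def2-SVP. The calculation gives the closure an 11.5 kcal/mol barrier at M06-2X/def2-TZVP//B3LYP-D3(BJ)/def2-SVP in the gas phase, in electronic energy with zero-point energy, above the reactant at its lowest located minimum.

And where does the step end? Past the saddle point lies the ring, with a reaction energy of -43.2 kcal/mol at M06-2X/def2-TZVP//B3LYP-D3(BJ)/def2-SVP in the gas phase, in electronic energy with zero-point energy, between the reactant and the product, each at its lowest located minimum.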